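The forecaster could see the structures of the step, the bonds that change, the level, the medium and what was asked, and it could see no number of the calculation. The reaction as drawn is `C[C:8]#[N+:2][O-:9].C[N:1]=[C:4]=O>>C[c:8]1[n:2][o:9][c:4](=O)[n:1]1C`. As drawn, from left to right, this step is a 1,3-dipolar cycloaddition of a nitrile oxide to an isocyanate. Partner A is `C[C:8]#[N+:2][O-:9]`, which bears N2, C8 and O9, and partner B is `C[N:1]=[C:4]=O`, which bears N1 and C4.

What must change in the drawing? Two bonds form, C8-N1 and O9-C4, and they close a five-membered ring of C8, N2, O9, C4 and N1. In the product, C8 and N1 each carry a methyl group, and C4 carries the carbonyl oxygen.

Which of the two new bonds should be the shorter at the saddle point? The forecaster reasoned that O9 would be the more electron-rich end of the dipole. It thought that C4 would be strongly electrophilic between its two heteroatoms. The forecaster concluded that O9-C4 would be the shorter of the two at the transition state and that C8-N1 would stay noticeably longer.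

How high should the climb be? The forecaster argued that joining two molecules would cost translational and rotational freedom and add to the free energy. It judged that the carbon-nitrogen bond of the isocyanate would be a weaker partner for the dipole than a strained alkene. The forecaster inferred a free energy barrier from these two thoughts.

Where on the path should the saddle point lie? The forecaster reasoned that both forming bonds would still be beyond normal lengths and that the isocyanate would be only partly bent. It concluded that the transition state should sit midway between the two ends.

How long are the new bonds in the calculation? The optimised saddle point has a C8-N1 distance of 2.14 Å at the transition state. The forecast of 2.35 Å for C8-N1 is 0.21 Å longer than the calculated value. The same structure has an O9-C4 distance of 2.16 Å. The forecast of 2.05 Å for O9-C4 is 0.11 Å shorter than the calculated value and counts as a hit. The two new bonds are nearly equal in length, however, so the guess that C8-N1 would stay noticeably longer does not hold. The finished ring has a C8-N1 distance of 1.38 Å at the product end of the path and an O9-C4 distance of 1.36 Å.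

What does the climb cost? Barriers are counted from the separated molecules; unless something else is named they are given in free energy (low modes after Grimme, 1 M), in the gas phase, at ωB97M-V/def2-TZVP//B3LYP-D3(BJ)/def2-SVP. Reaching the saddle point takes distortion of both partners, and the electronic distortion energy of partner A at B3LYP-D3(BJ)/def2-SVP in the gas phase, 23.6 kcal/mol, is larger than that of partner B, 11.9 kcal/mol. Against this cost stands an electronic interaction energy of -16.0 kcal/mol between the two distorted partners at the transition state at B3LYP-D3(BJ)/def2-SVP in the gas phase. Next comes a 19.6 kcal/mol barrier in electronic energy above the separated molecules at B3LYP-D3(BJ)/def2-SVP in the gas phase. The calculation closes this question with a 31.0 kcal/mol barrier in free energy (low modes after Grimme, 1 M) above the separated molecules at ωB97M-V/def2-TZVP//B3LYP-D3(BJ)/def2-SVP in the gas phase. The blind forecast of 24.0 kcal/mol for the barrier in free energy (low modes after Grimme, 1 M) above the separated molecules at ωB97M-V/def2-TZVP//B3LYP-D3(BJ)/def2-SVP in the gas phase lies 7.0 kcal/mol under the calculated value.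

Which frontier pair stands closer? The gap from the HOMO of partner A to the LUMO of partner B at B3LYP-D3(BJ)/def2-SVP, 7.5 eV, is smaller than the gap from the HOMO of partner B to the LUMO of partner A at B3LYP-D3(BJ)/def2-SVP, 8.4 eV.

What lies between the two ends of the path? The path runs in one stage. The balance of the whole step is a reaction energy in free energy (low modes after Grimme, 1 M) between the separate, relaxed molecules of the two sides at ωB97M-V/def2-TZVP//B3LYP-D3(BJ)/def2-SVP in the gas phase that comes to -44.7 kcal/mol.

How far have the bonds come at the saddle point? The charges are IAO charges and the bond orders are of Wiberg's kind, in the IAO basis, at B3LYP-D3(BJ)/def2-SVP. The structure shows C8-N1 with a bond order of 0.26 at the transition state and O9-C4 with a bond order of 0.23. Among the bonds already present in the partners, the calculation has N2-O9 with a bond order of 1.32, C8-N2 with a bond order of 2.16 and N1-C4 with a bond order of 1.74. On average the two forming bonds stand at 22% of their change in bond order. The blind forecast that the transition state would be central does not hold: this is an early transition state.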